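`C/[N+:1]([CH2-:6])=[CH:2]\C#N.C[CH:8]=[CH2:4]`

What happens to this cycloaddition when the methyl group on C8 of the alkene partner is replaced by a methoxy group? Look at the structures. In `C/[N+:1]([CH2-:6])=[CH:2]\C#N`, C6 is a methylene end, N1 stands in the middle, and C2 carries the cyano group. You bring this molecule to `C[CH:8]=[CH2:4]` in the methyl member and to `CO[CH:8]=[CH2:4]` in the methoxy member. In each partner, C4 is the bare methylene end of the double bond and C8 carries the group. Which bonds must form? C2-C8 and C6-C4. C8-C4 drops to a single bond, and so does N1-C2. The products, `C[C@H]1CCN(C)[C@@H]1C#N` and `CO[C@@H]1CCN(C)[C@H]1C#N`, each hold a five-membered ring.

Where does the change sit? On C8 itself, an atom that gains a bond. That leaves three things open. How high is the barrier in each member? What happens at C2-C8, the bond on the changed atom? And what happens at C6-C4, the new bond at the neighbouring atom?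

Begin with the energies. Unless something else is named, an energy here is an electronic energy at ωB97M-V/def2-TZVP on geometries from B3LYP-D3(BJ)/def2-SVP in the gas phase, and a barrier is counted from the separated molecules. In the calculation, from the methyl member to the methoxy member the barrier in electronic energy above the separated molecules at ωB97M-V/def2-TZVP//B3LYP-D3(BJ)/def2-SVP in the gas phase goes up by 1.5 kcal/mol, from 2.5 kcal/mol to 4.0 kcal/mol.

Now the transition states, and the bond on the changed atom. How long is it in each member? In the optimised structures, C2-C8 at the transition state of the methyl member, 2.49 Å, is shorter than that bond at the transition state of the methoxy member, 2.58 Å. Then turn to the neighbouring atom C4 and its new bond to C6. Here the computed geometries show that C6-C4 at the transition state of the methoxy member, 2.27 Å, is shorter than that bond at the transition state of the methyl member, 2.34 Å. And how do the two distances stand within one structure? The calculation finds that C6-C4 at the transition state of the methyl member, 2.34 Å, is shorter than C2-C8, 2.49 Å, and that C6-C4 at the transition state of the methoxy member, 2.27 Å, is shorter than C2-C8, 2.58 Å.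

How far have the new bonds come? By bond order is meant the Wiberg bond order in the IAO basis, at B3LYP-D3(BJ)/def2-SVP. The mean share of their change in bond order that the two forming bonds have made at the transition state of the methyl member, 27%, and that at the transition state of the methoxy member, 26%, are about the same. Where do these structures lie on the path? The transition state is early in both members. How evenly do the two bonds change? Computed for the pair, the synchronicity at the transition state of the methyl member, 0.90, is larger than that at the transition state of the methoxy member, 0.79.

Where does the step end? On the product side, the reaction energy in electronic energy between the separate, relaxed molecules of the two sides at ωB97M-V/def2-TZVP//B3LYP-D3(BJ)/def2-SVP in the gas phase for the methyl member, -65.2 kcal/mol, is lower than that for the methoxy member, -61.1 kcal/mol.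

Now back to C6-C4: does the distance at the transition state go along with the barrier?

In this pair the lower barrier in electronic energy above the separated molecules at ωB97M-V/def2-TZVP//B3LYP-D3(BJ)/def2-SVP in the gas phase goes with the longer C6-C4 distance at the transition state.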